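`CC(C)[B:6](C(C)C)[CH2:3][C:5](C)=[O:1]>>CC(C)[B:6](C(C)C)[O:1][C:5](C)=[CH2:3]`

`CC[B:6](CC)[CH2:3][C:5](C)=[O:1]>>CC[B:6](CC)[O:1][C:5](C)=[CH2:3]`

Each of the two reactions drawn here, read from left to right, is a 1,3-shift of boron from carbon to oxygen in an alpha-boryl ketone.

Both reactions start from the same framework, a ketone whose carbonyl carbon C5 carries a methyl group, the oxygen O1 and the methylene carbon C3, with C3 bonded in turn to the three-coordinate boron B6. Each reaction has one molecule on each side, so each is an isomerisation as drawn. Neither side contains a ring. The bond changes are common to the two reactions: the B6-O1 bond forms and the B6-C3 bond breaks. In the same step, C3-C5 rises to a double bond and C5-O1 drops to a single bond. The one group that is changed stands directly on B6, an atom that both gains and loses a bond: boron bears two isopropyl groups in the isopropyl member and two ethyl groups in the ethyl member. Both of these alkyl groups remain on boron from one side of the drawing to the other. Each product is a boron enolate, in which O1 links B6 to C5, and C5 carries the methyl group and a double bond to C3, now a terminal methylene end.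

Each structure is optimised at B3LYP-D3(BJ)/def2-SVP, and the harmonic frequencies are computed on it at the same level; every barrier below is computed at B3LYP-D3(BJ)/def2-SVP in the gas phase; no lower barrier is named where the two lie within 1.0 kcal/mol; either member's barrier starts from the reactant at its lowest located minimum; the free energies are for 298.15 K, each molecule taken as an ideal gas at 1 atm.

In electronic energy the barrier is 9.0 kcal/mol for the isopropyl member and 10.0 kcal/mol for the ethyl member; with 1.0 kcal/mol between the two, the barriers are too close to call.

For the isopropyl member the barrier in free energy is 9.1 kcal/mol, for the ethyl member it is 11.0 kcal/mol; between the two lies a gap of 1.9 kcal/mol, the isopropyl member being the lower.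

From electronic energy to free energy the isopropyl member's barrier moves by +0.1 kcal/mol and the ethyl member's by +1.0 kcal/mol: the gap (the ethyl member's barrier less the isopropyl member's) goes from +1.0 kcal/mol to +1.9 kcal/mol and so moves by 0.9 kcal/mol.

Over 30 counted pairs, made of 35 reactions of this class, 1.4 kcal/mol is the median size of a barrier's move and 1.0 kcal/mol that of a gap's; eight of ten gaps move by 2.0 kcal/mol or less; taken over the 23 pairs whose gap is called in electronic energy: the same order in free energy in 19, the other order in none, too close to call in 4; this pair is among those counted.

Turning to a further pair of the class, the gap in electronic energy carries over to free energy as it is, within 2.0 kcal/mol in eight cases of ten; against a gap's 1.0 kcal/mol, a barrier's own median move is 1.4 kcal/mol: more, but not twice as much; the 2.0 kcal/mol comes from the spread of the gaps' moves and says nothing of the error of the harmonic treatment.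

The gap of this pair moves by 0.9 kcal/mol, which lies within the 2.0 kcal/mol that covers eight cases of ten; the order of the two is too close to call in electronic energy and called in free energy, with the isopropyl member the lower.

How often such an estimate holds was counted on some computed cases of the class; for further cases it may hold less often.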